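Notes on the step `CC[N+:7](=[CH2:2])[O-:8].C[C:4](C)=[CH:5]OC(F)(F)F>>CC[N:7]1[CH2:2][C@@H:5](OC(F)(F)F)[C:4](C)(C)[O:8]1`. Bonds to make: C2-C5 forms and O8-C4 forms. Bonds to break: as drawn, the step breaks none outright, though C2-N7 drops to a single bond and C5-C4 drops to a single bond. Reading the left side, `[CH2:2]=[N+:7]([O-:8])CC` has its methylene end C2 double-bonded to N7, which carries the ethyl group and a formal positive charge, and O8 on N7 carries the formal negative charge. In `C[C:4](C)=[CH:5]OC(F)(F)F`, C4 holds two methyl groups, and C5 holds one hydrogen and the trifluoromethoxy group. So C2 ends up on the carbon with the trifluoromethoxy group, O8 ends up on the carbon with the two methyl groups, and N7, C2, C5, C4 and O8 make up a five-membered ring in the product.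

The step drawn here, read from left to right, is a 1,3-dipolar cycloaddition of a nitrone to an alkene.

At the saddle point the reacting atoms form a ring of five atoms, exo with the trifluoromethoxy group as reference. That saddle point and the minima on both sides were optimised at B3LYP-D3(BJ)/def2-SVP in gas phase, and M06-2X/def2-TZVP and ωB97M-V/def2-TZVP are single points on those structures. What does going to each of these two levels do to the barrier? How high is the barrier at each level, and what reaction energy comes out?

Unless something else is named, barriers are counted from the separated molecules and given in electronic energy, in the gas phase, at B3LYP-D3(BJ)/def2-SVP.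

Shifts come first, starting with the Minnesota level. In electronic energy in the gas phase, the change from B3LYP-D3(BJ)/def2-SVP to M06-2X/def2-TZVP//B3LYP-D3(BJ)/def2-SVP raises the barrier, counted from the separated molecules, by 6.4 kcal/mol. Turning to the other single-point level, in electronic energy in the gas phase, the change from B3LYP-D3(BJ)/def2-SVP to ωB97M-V/def2-TZVP//B3LYP-D3(BJ)/def2-SVP raises the barrier, counted from the separated molecules, by 5.0 kcal/mol.

Now for the height of the saddle point itself: with the saddle point and the minima on both sides kept as optimised at B3LYP-D3(BJ)/def2-SVP, the barrier in electronic energy above the separated molecules in the gas phase comes to 9.2 kcal/mol at B3LYP-D3(BJ)/def2-SVP, 15.6 kcal/mol at M06-2X/def2-TZVP and 14.2 kcal/mol at ωB97M-V/def2-TZVP.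

On to the closed ring against the two starting molecules. For the geometry's own level, the step comes to a -30.6 kcal/mol reaction energy at B3LYP-D3(BJ)/def2-SVP in the gas phase, in electronic energy, between the separate, relaxed molecules of the two sides. Next comes a -32.6 kcal/mol reaction energy at M06-2X/def2-TZVP//B3LYP-D3(BJ)/def2-SVP in the gas phase, in electronic energy, between the separate, relaxed molecules of the two sides. Closing my notes on this step is a -34.7 kcal/mol reaction energy at ωB97M-V/def2-TZVP//B3LYP-D3(BJ)/def2-SVP in the gas phase, in electronic energy, between the separate, relaxed molecules of the two sides.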